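Bonds to make in `CC(=O)[C:2]#[N+:5][O-:8].CC(C)(C)[C:9]#[CH:1]>>CC(=O)[c:2]1[n:5][o:8][c:9](C(C)(C)C)[cH:1]1`: C2-C1 and O8-C9, both new, and the drawing breaks none of the existing ones. Each of the two joins an end of one molecule to an end of the other. As drawn, from left to right, this step is a 1,3-dipolar cycloaddition of a nitrile oxide to an alkyne. The nitrile oxide `CC(=O)[C:2]#[N+:5][O-:8]` is a chain of C2, N5 and O8, with a formal plus charge on N5 and a formal minus charge on O8. C2 is triple-bonded to N5, and its other neighbour is the carbonyl carbon of an acetyl group. The alkyne `[CH:1]#[C:9]C(C)(C)C` has C1 and C9 joined by a triple bond; C1 carries a hydrogen and C9 a tert-butyl group. In the product `CC(=O)[c:2]1[cH:1][c:9](C(C)(C)C)[o:8][n:5]1`, C2, N5, O8, C9 and C1 make up one five-membered ring, with the acetyl group on C2, the tert-butyl group on C9, and C1 and its hydrogen between them. The formal charges are gone from the drawing. C2-N5 and C1-C9, each triple in its reactant, are drawn as ring bonds of the product. Barriers are told in electronic energy, at B3LYP-D3(BJ)/def2-SVP; the geometries are those optimised in the gas phase, and a solvent model enters by single-point energies on them; every barrier is taken from the separated molecules. The barrier of this step is 3.3 kcal/mol in the gas phase, 4.9 kcal/mol in a conductor-like polarizable continuum model of toluene, and the shift is +1.6 kcal/mol. Looking at all 285 counted steps of this class, a median shift of +1.1 kcal/mol is found, and a span of +0.6 kcal/mol to +1.6 kcal/mol for eight of ten; this step belongs to those counted and lies at the upper edge of that span. With a further step of the class in view, the barrier in the gas phase plus 1.1 kcal/mol serves as the estimate of the one in the conductor-like model of toluene, in most cases within 0.5 kcal/mol (so far does the span reach from its median); such a margin leaves the continuum model's own error aside. Taking this step as the case, 3.3 kcal/mol plus 1.1 kcal/mol is 4.4 kcal/mol; the calculation in the conductor-like model of toluene gives 4.9 kcal/mol, so that 0.5 kcal/mol lies between the two, inside the margin; without the 1.1 kcal/mol of the rule the gap is 1.6 kcal/mol.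

How often such an estimate holds was counted on some computed cases of the class; for further cases it may hold less often.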